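Which groups sit on the reacting atoms? You can read them straight off the drawing: `C/[N:7]=[N+:4](\C)[N-:9]c1cc(F)cc(F)c1.Br[C:8]#[CH:3]>>C[N:7]1[N:4](C)[N:9](c2cc(F)cc(F)c2)[C:8](Br)=[CH:3]1`. The step drawn here, read from left to right, is a 1,3-dipolar cycloaddition of an azimine to an alkyne. Start with the azimine, `C/[N:7]=[N+:4](\C)[N-:9]c1cc(F)cc(F)c1`, and take its chain of three nitrogens atom by atom. N7 at one end carries a methyl group and is drawn double-bonded to N4, the middle nitrogen, which carries a second methyl group and the formal positive charge. N9 at the other end carries the formal negative charge and an aryl group: a phenyl ring with two fluorines, each meta to the ring carbon bonded to N9. Now the alkyne, `[CH:3]#[C:8]Br`. What does it bring? A triple bond C3-C8, with bromine on C8 and hydrogen on C3. What is new in the product, `C[N:7]1[CH:3]=[C:8](Br)[N:9](c2cc(F)cc(F)c2)[N:4]1C`? N7-C3 forms at one end of the chain, and N9-C8 forms at the other. Count the ring that these two new bonds close: N7, N4, N9, C8 and C3, five atoms, with three nitrogens in a row and two carbons. Which bonds are gone? None as drawn; N7-N4 drops to a single bond, and the triple bond C3-C8 becomes a double bond. The product is drawn with no formal charges. In its ring, the bromine-bearing C8 stands next to the aryl-bearing N9, and the hydrogen-bearing C3 stands next to the methyl-bearing N7. Each reaction energy is taken between the separate, relaxed molecules of the two sides; electronic energies in the gas phase are used throughout; both levels are run on one set of geometries, from B3LYP-D3(BJ)/def2-SVP. From B3LYP/def2-SVP to B3LYP-D3(BJ)/def2-SVP this step's reaction energy goes from -50.1 kcal/mol to -59.0 kcal/mol: the reaction energy shifts by -8.9 kcal/mol. For this class (413 counted steps), shifts run from -9.8 kcal/mol to -6.8 kcal/mol in eight cases of ten, with a median of -8.1 kcal/mol; this step is among those counted and lies inside that span. With a further step of this class in hand, the class's rule gives that step's reaction energy at B3LYP-D3(BJ)/def2-SVP as the one at B3LYP/def2-SVP less 8.1 kcal/mol, give or take 1.7 kcal/mol, that span's farthest reach from its median; the margin tells how well the one level can stand in for the other in this class, not how accurate either is. On this step: -50.1 kcal/mol less 8.1 kcal/mol gives -58.2 kcal/mol, against -59.0 kcal/mol at B3LYP-D3(BJ)/def2-SVP, a gap of 0.8 kcal/mol, inside the margin.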